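`N#Cc1cccc([C:7]2=[C:9](C(F)(F)F)[CH2:1][S:2](=O)(=O)[CH2:5]2)c1`

A: Start with what sits on the ring. The ring of the reactant has five members. S2 stands between the methylene carbons C1 and C5 and carries two oxygens. The other two ring atoms are the alkene carbons C7 and C9. C7 bears the cyanophenyl group and is bonded to C5, while C9 bears the trifluoromethyl group and is bonded to C1.

B: So the two methylene ends have different neighbours. Write out the step.

A: As drawn, it is `N#Cc1cccc([C:7]2=[C:9](C(F)(F)F)[CH2:1][S:2](=O)(=O)[CH2:5]2)c1>>N#Cc1cccc([C:7]([C:9](C(F)(F)F)=[CH2:1])=[CH2:5])c1.O=[S:2]=O`.

B: And the class?

A: As drawn, from left to right, this step is a cheletropic loss of sulfur dioxide from a 3-sulfolene to a diene.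

B: Then list the bonds.

A: C1-S2 and C5-S2 break. C1-C9 rises to a double bond, C7-C5 rises to a double bond, and C9-C7 drops to a single bond. On the right of the arrow, C1 and C5 are terminal methylene carbons, the aryl group is still on C7 and the trifluoromethyl group is still on C9. S2 leaves with its two oxygens.

B: Before any number, what did the blind forecast make of these structures? Would there be one transition state or several?

A: The forecaster reasoned that a single transition state should carry all of these changes and that no intermediate would form.

B: Would the two carbon-sulfur bonds go alike, given their different neighbours?

A: The forecaster expected C5-S2 to stretch ahead of C1-S2. It reasoned that the aryl ring on C7 could stabilise the stretching of C5-S2, which is probably mistaken: that stretch leaves C7 as the middle carbon of an allyl unit, where an aryl ring can offer little delocalisation. It argued that the trifluoromethyl group on C9 would resist such delocalisation next to C1-S2.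

B: And the place and height of the transition state?

A: The forecaster reasoned that two strong carbon-sulfur bonds would have to stretch before the new diene and the free sulfur dioxide repaid anything. It concluded that the transition state should be central. It thought the aryl ring on C7 should lower the barrier slightly through conjugation.

B: Now to the calculation. What do the terms mean?

A: By bond order is meant the Wiberg bond order in the IAO basis. For the energies, the level is B3LYP-D3(BJ)/def2-SVP in the gas phase and the energies are given in electronic energy, unless something else is named; a barrier is counted from the minimum at the reactant end of the path.

B: Take a point on the climb. What should I look at in the molecule there?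

A: Look at the two contacts of S2 with its methylene carbons: at 24% of the stretch of the path in which the bonds change the electronic energy at B3LYP-D3(BJ)/def2-SVP in the gas phase is 12.5 kcal/mol above the minimum at the reactant end of the path, with C1-S2 at 2.11 Å (bond order 0.55), C5-S2 at 1.95 Å (0.65).

B: Where does the top of the climb lie?

A: The transition state lies at 49% of the stretch of the path in which the bonds change. On its place along the path, the blind forecast that the transition state would be central holds: judged by how far the bond changes have come, the transition state is central.

B: How high is that top?

A: The saddle point costs a barrier of 19.4 kcal/mol in electronic energy above the minimum at the reactant end of the path at B3LYP-D3(BJ)/def2-SVP in the gas phase. Beside it stands a barrier of 33.6 kcal/mol in electronic energy above the minimum at the reactant end of the path at ωB97M-V/def2-TZVP//B3LYP-D3(BJ)/def2-SVP in the gas phase.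

B: And the estimate of the height?

A: The blind forecast of 33.0 kcal/mol for the barrier in electronic energy above the minimum at the reactant end of the path at B3LYP-D3(BJ)/def2-SVP in the gas phase was 13.6 kcal/mol too high.

B: Do the two carbon-sulfur bonds change together or one after the other?

A: Each has its own mark on the path: C1-S2 is half changed at 42% of the stretch of the path in which the bonds change, and C5-S2 is half changed at 51% of that stretch. The blind forecast that C5-S2 would change before C1-S2 along the path has the numbers leaning against it: they put C1-S2 ahead, though not by enough on every measure for a firm call.

B: What is there to see beyond the saddle point?

A: Look again at the same two contacts of S2: at 75% of the stretch of the path in which the bonds change the electronic energy at B3LYP-D3(BJ)/def2-SVP in the gas phase is 13.7 kcal/mol above the minimum at the reactant end of the path, with C1-S2 at 2.69 Å (bond order 0.10), C5-S2 at 2.52 Å (0.16). At 75% of that stretch the path is not yet at its end: the energy there lies 14.0 kcal/mol above the minimum at the product end of the path. The step has a reaction energy of -0.3 kcal/mol in electronic energy between the minima at the two ends of the path at B3LYP-D3(BJ)/def2-SVP in the gas phase.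

B: What shape does the path have from one end to the other?

A: The blind forecast that the path would run in one stage holds: along the path the bonds change in one stage. Oxidised sulfur needs a larger basis than def2-SVP. B3LYP-D3(BJ)/def2-SVP puts this step's reaction energy too low: on the same geometries ωB97M-V/def2-TZVP gives +11.4 kcal/mol. In electronic energy the step is therefore uphill, not downhill.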